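`COC(=O)[N-:8]/[N+:7](C)=[N:4]/C.CC(=O)O[CH:5]=[CH2:3]>>COC(=O)[N:8]1[N:7](C)[N:4](C)[CH2:3][C@@H:5]1OC(C)=O`

`COC(=O)[N-:8]/[N+:7](C)=[N:4]/C.COC(=O)[CH:5]=[CH2:3]>>COC(=O)[N:8]1[N:7](C)[N:4](C)[CH2:3][C@@H:5]1C(=O)OC`

The two reactions shown share their class: either one, taken from left to right as drawn, is a 1,3-dipolar cycloaddition of an azimine to an alkene.

Both members share one molecule on the left-hand side, the azimine, a chain of the three nitrogen atoms N4, N7 and N8. N4 carries a methyl group and a double bond to N7; N7 carries a second methyl group and the formal positive charge; N8 carries the formal negative charge and a carbonyl group that ends in a methoxy group. The other molecule on the left-hand side of each reaction is an alkene with the double bond C3-C5, in which C3 is a methylene end and C5 bears one hydrogen and the group that varies. The right-hand side of each reaction is a single molecule with a five-membered ring of N8, N7, N4, C3 and C5, drawn with no formal charges. This ring has two bonds that the left-hand side lacks: N4-C3 and N8-C5. Two double bonds are gone: N4-N7 drops to a single bond, and C3-C5 drops to a single bond. The one group changed is the substituent on C5. In the acetoxy member it is an acetoxy group, joined to C5 through its ester oxygen; in the methoxycarbonyl member it is a methoxycarbonyl group, joined to C5 through its carbonyl carbon. On the left-hand side this group sits directly on C5, an alkene carbon whose bonds change. On the right-hand side it sits on C5 again, now a ring carbon that carries the new bond to N8.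

Neither kind of energy has structures of its own: structures and harmonic frequencies are those of B3LYP-D3(BJ)/def2-SVP; one definition serves both members: right-hand side less left-hand side, taken between the separate, relaxed molecules of the two sides; the reaction energies compared come from the single level B3LYP-D3(BJ)/def2-SVP, for the gas phase; which member has the lower, that is the more negative, reaction energy is said only for differences above 1.0 kcal/mol; the conditions behind a free energy are an ideal gas at 1 atm for each molecule, and 298.15 K; where two molecules become one, the free motion of two is traded for vibration in one, and the entropy so lost puts the reaction energy in free energy above the electronic one. The acetoxy member has a reaction energy of -50.1 kcal/mol in electronic energy, the methoxycarbonyl member one of -46.7 kcal/mol; the two differ by 3.4 kcal/mol, with the acetoxy member the lower. The acetoxy member's reaction energy in free energy amounts to -32.4 kcal/mol, the methoxycarbonyl member's to -29.4 kcal/mol; the acetoxy member's reaction energy is the lower of the two, by 3.0 kcal/mol. The methoxycarbonyl member's reaction energy less the acetoxy member's equals the energy of an exchange on paper, in which the methoxycarbonyl member's reaction runs forwards and the acetoxy member's backwards. As the kind of energy changes, the acetoxy member's reaction energy shifts by +17.7 kcal/mol, the methoxycarbonyl member's by +17.3 kcal/mol; the difference between the two changes by 0.4 kcal/mol, from +3.4 kcal/mol to +3.0 kcal/mol. Within the class (289 counted pairs from 214 reactions), by size, reaction energies shift by 19.2 kcal/mol in the median and differences change by 0.6 kcal/mol; eight in ten differences change by no more than 1.0 kcal/mol; a lower member can be named in electronic energy in 224 pairs: in free energy the same member is lower in 208, the other in none, and the call is too close in 16; this pair is part of that count. Given a further pair from this class, carry the difference in electronic energy over unchanged; eight times out of ten the difference in free energy lies within 1.0 kcal/mol of that; of the 224 ranked pairs the ranking survives in 208; single reaction energies are shifted at least twice as much, 19.2 kcal/mol against 0.6 kcal/mol in the median; the 1.0 kcal/mol reflects how the differences scatter, not how accurate the harmonic treatment is. This pair's own difference changes by 0.4 kcal/mol between the two settings, within the rule's 1.0 kcal/mol; in electronic energy as in free energy, the lower reaction energy belongs to the acetoxy member.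

How often such an estimate holds was counted on some computed cases of the class; for further cases it may hold less often.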